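Notes on one step, for when I come back to it: `Cl/[CH:6]=[CH:8]/[CH:2]=[CH2:3].O=C1OCC[C:7]1=[CH2:4]>>O=C1OCC[C@@:7]12[C@@H:6](Cl)[CH:8]=[CH:2][CH2:3][CH2:4]2`.

Reading the drawing first. The chlorine sits on C6, a terminal carbon of the chain C6, C8, C2, C3, and the opposite terminus, C3, is a plain methylene end. In the other molecule, C4 is a methylene end doubly bonded to C7. C7 belongs to a five-membered ring, carries no hydrogen and stands right next to the carbonyl carbon of the ester group.

The step drawn here, read from left to right, is a Diels-Alder reaction.

Two bonds form: C3-C4 and C6-C7. A new six-membered ring closes through C7, C6, C8, C2, C3 and C4, and C7 becomes the atom shared by both rings, with the chlorine-bearing C6 as its neighbour. In the product, C2-C8 rises to a double bond. C3-C2 drops to a single bond, C8-C6 drops to a single bond, and C4-C7 drops to a single bond. At the saddle point the reacting atoms form a ring of six atoms, and its shape is endo.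

Open questions. How high is that saddle point above the two separated molecules? How much does the number move when the structures stay and the level of theory changes? Does a continuum medium move it? Where does the step end?

What follows is electronic energy at ωB97M-V/def2-TZVP on geometries from B3LYP-D3(BJ)/def2-SVP in the gas phase, with each barrier counted from the separated molecules, wherever nothing else is named. For this saddle point the calculation gives an 18.1 kcal/mol barrier in electronic energy above the separated molecules at ωB97M-V/def2-TZVP//B3LYP-D3(BJ)/def2-SVP in the gas phase.

Now the other levels, side by side: keeping the structures of the saddle point and of the minima on both sides as B3LYP-D3(BJ)/def2-SVP gave them, the barrier in electronic energy above the separated molecules in the gas phase is 10.2 kcal/mol at B3LYP-D3(BJ)/def2-SVP, 13.8 kcal/mol at M06-2X/6-31G(d), 17.0 kcal/mol at M06-2X/def2-TZVP, 15.2 kcal/mol at ωB97X-D/def2-SVP and 18.1 kcal/mol at ωB97M-V/def2-TZVP.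

Set against the level that made the geometries, from B3LYP-D3(BJ)/def2-SVP to M06-2X/6-31G(d)//B3LYP-D3(BJ)/def2-SVP the barrier, counted from the separated molecules, rises by 3.6 kcal/mol; both barriers are in electronic energy in the gas phase. With that same reference, from B3LYP-D3(BJ)/def2-SVP to M06-2X/def2-TZVP//B3LYP-D3(BJ)/def2-SVP the barrier, counted from the separated molecules, rises by 6.8 kcal/mol; both barriers are in electronic energy in the gas phase. One more against it: from B3LYP-D3(BJ)/def2-SVP to ωB97X-D/def2-SVP//B3LYP-D3(BJ)/def2-SVP the barrier, counted from the separated molecules, rises by 5.0 kcal/mol; both barriers are in electronic energy in the gas phase.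

Last, the continuum media, in four settings. In the first, the barrier, counted from the separated molecules, moves by 0.2 kcal/mol on the way from the gas phase into a conductor-like polarizable continuum model of acetonitrile, at B3LYP-D3(BJ)/def2-SVP, in electronic energy: the two values count as about the same. In the second, the barrier, counted from the separated molecules, moves by 0.3 kcal/mol on the way from the gas phase into the SMD (solvation model based on density) continuum model of acetonitrile, at B3LYP-D3(BJ)/def2-SVP, in electronic energy: the two values count as about the same. In the third, the barrier, counted from the separated molecules, moves by 0.0 kcal/mol on the way from the gas phase into a conductor-like polarizable continuum model of toluene, at B3LYP-D3(BJ)/def2-SVP, in electronic energy: the two values count as about the same. In the fourth, the barrier, counted from the separated molecules, moves by 0.4 kcal/mol on the way from the gas phase into the SMD (solvation model based on density) continuum model of toluene, at B3LYP-D3(BJ)/def2-SVP, in electronic energy: the two values count as about the same.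

That leaves the end of the path. The step has a -33.9 kcal/mol reaction energy in electronic energy between the minima at the two ends of the path at B3LYP-D3(BJ)/def2-SVP in the gas phase. The calculation finds a -37.2 kcal/mol reaction energy in electronic energy between the minima at the two ends of the path at ωB97M-V/def2-TZVP//B3LYP-D3(BJ)/def2-SVP in the gas phase.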